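Exam question: for the step `CC(=O)N(C)[C:8]1=[CH:4][CH:3]=[CH:9][C@:7]1(C)[CH:5]=O>>CC(=O)N(C)[C@@:8]1([CH:5]=O)[CH:4]=[CH:3][CH:9]=[C:7]1C`, follow the path from the reactant end onward and state how high the barrier lies and where the transition state stands.

At the reactant end of the path the ring is a cyclopentadiene of five carbons, C7, C8, C4, C3 and C9. Its double bonds are drawn between C8 and C4 and between C3 and C9. C7 is the saturated ring carbon: it carries a methyl group and the formyl group, whose carbon is C5, and it has single bonds to C8 and C9. C8 carries the amide nitrogen, which bears a methyl group and an acetyl group. C4, C3 and C9 each carry one hydrogen. C7 is a stereocentre in this structure.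

In the drawn product C5 is bonded to C8, and C7 carries the methyl group alone. The amide nitrogen stays on C8, and C5 keeps its hydrogen and its double bond to oxygen. C8 now has four single bonds and is the stereocentre, while C7 has a double bond to C9. So the new bond C5-C8 forms and C5-C7 breaks. C7-C9 rises to a double bond, C4-C3 rises to a double bond, C8-C4 drops to a single bond and C3-C9 drops to a single bond.

The step drawn here, read from left to right, is a [1,5]-sigmatropic shift of an acyl group around a cyclopentadiene ring.

Charges are IAO charges and bond orders are Wiberg bond orders in the IAO basis. What follows is electronic energy at B3LYP-D3(BJ)/def2-SVP in the gas phase wherever nothing else is named, with each barrier counted from the minimum at the reactant end of the path.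

The atoms to watch are C5 and its two ring partners, C7 and C8, joined through C5-C7 and C5-C8. 2% into the stretch of the path in which the bonds change, the electronic energy at B3LYP-D3(BJ)/def2-SVP in the gas phase stands at 2.4 kcal/mol above the minimum at the reactant end of the path; C5-C8 is 2.23 Å long (bond order 0.09), C5-C7 is 1.58 Å long (0.84).

C7 and C8 are neighbours in the ring, so C5 passes between two adjacent ring atoms. The path runs in one stage.

How high is the barrier? The calculation arrives at a barrier of 13.8 kcal/mol in electronic energy above the minimum at the reactant end of the path at B3LYP-D3(BJ)/def2-SVP in the gas phase. Beside it stands a barrier of 13.9 kcal/mol in electronic energy above the minimum at the reactant end of the path at ωB97M-V/def2-TZVP//B3LYP-D3(BJ)/def2-SVP in the gas phase.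

Where does the transition state lie? The transition state comes at 49% of the stretch of the path in which the bonds change. Judged by how far the bond changes have come at the transition state, 51% on average (under 40% early, over 60% late), the transition state is central; the per cent of the stretch says where it lies on the way, which is another measure.

C5 is again the atom to read, with its bonds to C7 and C8. 50% into the stretch of the path in which the bonds change, the electronic energy at B3LYP-D3(BJ)/def2-SVP in the gas phase stands at 13.8 kcal/mol above the minimum at the reactant end of the path; C5-C8 is 1.88 Å long (bond order 0.44), C5-C7 is 1.92 Å long (0.39). At 50% of that stretch the path is not yet at its end: the energy there lies 11.4 kcal/mol above the minimum at the product end of the path. The step has a reaction energy of 2.4 kcal/mol in electronic energy between the minima at the two ends of the path at B3LYP-D3(BJ)/def2-SVP in the gas phase.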